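Start with what is drawn. The ketone `C[C:6](=[O:2])[C:9]1=[C:4](C)C1` carries an acetyl group on C9 of a cyclopropene ring. C9 is double-bonded to C4, C4 bears a methyl group, and one methylene carbon closes the small ring. The carbonyl carbon C6 sits directly on C9, so the chain O2, C6, C9, C4 is a run of four atoms with a double bond at each end. The other partner is dihydrogen, `[H][H]`, made of Ha and Hb.

The product is the enol `C/[C:6]([OH:2])=[C:9]1\C[CH:4]1C`. Reading the two drawings side by side gives the bookkeeping. The Ha-Hb bond breaks. O2-Ha forms, and C4-Hb forms. C6-O2 drops to a single bond, C4-C9 drops to a single bond, and C6-C9 rises to a double bond. Hydrogen adds across the two ends of the four-atom chain, and the double bond ends up in the middle, outside the three-membered ring. At the saddle point the reacting atoms O2, C6, C9, C4, Hb and Ha form a ring of six.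

The saddle point and the minima on both sides were optimised at B3LYP-D3(BJ)/def2-SVP; every other level is a single point on those geometries. How high is the climb, and how much does the number move when the level is changed? One convention comes in front of the energies: unless something else is named, an energy here is an electronic energy at B3LYP-D3(BJ)/def2-SVP in the gas phase, and a barrier is counted from the separated molecules.

The shifts come ahead of the barriers themselves. Within the geometry's own level, the calculation gives the part played by one term: at B3LYP-D3(BJ)/def2-SVP, in electronic energy, the D3(BJ) dispersion term lowers the barrier, counted from the separated molecules, by 3.7 kcal/mol. Next in line is another level, and set against B3LYP-D3(BJ)/def2-SVP, M06-2X/def2-TZVP//B3LYP-D3(BJ)/def2-SVP raises the barrier, counted from the separated molecules, by 8.0 kcal/mol, both in electronic energy in the gas phase. For the remaining one, set against B3LYP-D3(BJ)/def2-SVP, ωB97M-V/def2-TZVP//B3LYP-D3(BJ)/def2-SVP raises the barrier, counted from the separated molecules, by 6.7 kcal/mol, both in electronic energy in the gas phase.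

Now the barriers as the calculation gives them: on the geometries optimised at B3LYP-D3(BJ)/def2-SVP, the saddle point's and those of the minima on both sides, the barrier in electronic energy above the separated molecules in the gas phase comes to 29.9 kcal/mol at B3LYP-D3(BJ)/def2-SVP, 33.6 kcal/mol at B3LYP/def2-SVP, 37.8 kcal/mol at M06-2X/def2-TZVP and 36.6 kcal/mol at ωB97M-V/def2-TZVP.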